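A methyl group sits on each carbon of the three-membered ring of `C[C@@H]1O[C@@H]1C`, and the third member of that ring is an oxygen atom. The step as drawn is `O1[C@@H:9]([CH3:8])[C@H:6]1[CH3:7]>>O([CH:9]=[CH2:8])[CH:6]=[CH2:7].[H][H]`. Its class: steps of two public data sets, computed anew, in which bonds between the same elements form, break and change their order in the same pattern.

What does the reactant hold at its reacting atoms? It is an epoxide whose two ring carbons, C9 and C6, are joined to each other and to the ring oxygen. Each of them carries one hydrogen and one methyl group: C8 is the methyl carbon on C9, and C7 is the methyl carbon on C6. C8 bears three hydrogens, among them H8. C7 bears three hydrogens, among them H7. The molecule has no other substituent, and the ring oxygen is its one heteroatom.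

Which bonds are lost? Three bonds break in the same step: C8-H8, C7-H7 and C9-C6. The two carbon-hydrogen bonds lie one on each methyl group, and C9-C6 is the ring bond between the two carbons that carry those methyl groups. The oxygen keeps its bonds to C9 and to C6.

Where do the two hydrogens go? H8-H7 forms, and this pair leaves as a molecule of dihydrogen, the second product.

What do the reacting atoms form at the saddle point? They form a ring of six atoms.

What is new in the organic product? The three-membered ring is gone from `[CH2:8]=[CH:9]O[CH:6]=[CH2:7]`, a divinyl ether. C8-C9 rises to a double bond, and C6-C7 rises to a double bond. C8 and C7 are now methylene ends, C9 and C6 each bear one hydrogen, and the oxygen links the two vinyl groups.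

Counted from the minimum at the reactant end of the path: electronic energies, gas phase, geometries from B3LYP-D3(BJ)/def2-SVP throughout. 81.6 kcal/mol at M06-2X/def2-TZVP, 82.6 kcal/mol at ωB97M-V/def2-TZVP: this step's barrier moves by +1.0 kcal/mol between the two. For that change the class's median is +1.0 kcal/mol over 35 steps computed alike; eight of ten lie between -0.7 kcal/mol and +2.0 kcal/mol; this step lies inside that span. What to allow for on a next step of this class computed alike: 1.7 kcal/mol around the barrier at M06-2X/def2-TZVP with the class's median added, as in eight of ten or more of these steps. For this step too the sum came within the allowance: 82.6 kcal/mol, 0.0 kcal/mol from its barrier at ωB97M-V/def2-TZVP; with nothing added the two barriers lie 1.0 kcal/mol apart; this step is itself among the 35 steps counted.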